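An isopropyl group and a tert-butyl group sit on the ring in this drawing: `CC(C)[C:3]1=[C:4](C(C)(C)C)[O:7][C:10](=[O:9])[C:6]1=[O:1]>>CC(C)[C:3]([C:4](C(C)(C)C)=[O:7])=[C:6]=[O:1].[C-:10]#[O+:9]`. As drawn, from left to right, this step is a loss of carbon monoxide from a furan-2,3-dione to an alpha-oxoketene.

Start with the reactant, `CC(C)[C:3]1=[C:4](C(C)(C)C)[O:7][C:10](=[O:9])[C:6]1=[O:1]`. It is a five-membered ring of four carbons and one oxygen, running C3, C4, O7, C10, C6 and back to C3. C3 carries the isopropyl group and C4 carries the tert-butyl group, and a carbon-carbon double bond joins the two. O7 is the ring oxygen, bonded to C4 on one side and to C10 on the other. C10 and C6 are neighbouring carbonyl carbons: C10 bears O9 and C6 bears O1. So C10 is a cyclic ester carbon, and C6 is a ketone carbon between C10 and C3.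

Two bonds break, O7-C10 and C10-C6. Both end at C10, so C10 and O9 leave the ring as one small molecule, `[C-:10]#[O+:9]`, and C10-O9 rises to a triple bond. The other product, `CC(C)[C:3](=[C:6]=[O:1])[C:4](=[O:7])C(C)(C)C`, is an open chain. In it C3-C4 drops to a single bond, O7-C4 rises to a double bond, and C6-C3 rises to a double bond. C4 now bears O7 as a ketone oxygen beside the tert-butyl group. C6 is the middle carbon of a ketene, with C3 on one side and O1 on the other. C3 bears the isopropyl group, C4 and C6.

Geometries from B3LYP-D3(BJ)/def2-SVP; on them electronic energies in the gas phase, barriers from the reactant at its lowest located minimum. This step's barrier reads 34.6 kcal/mol at B3LYP-D3(BJ)/def2-SVP and 31.0 kcal/mol at B3LYP-D3(BJ)/def2-TZVP, a move by -3.6 kcal/mol. Eight of ten of the 219 steps of its class computed alike show a move between -4.3 kcal/mol and -2.9 kcal/mol, with a median of -3.4 kcal/mol: this step lies inside that span. A next step of this class computed alike: its barrier at B3LYP-D3(BJ)/def2-SVP plus the class's median, give or take 0.9 kcal/mol, is what to expect at B3LYP-D3(BJ)/def2-TZVP: it held in eight of ten or more of these steps. For this step too the sum came within the allowance: 31.2 kcal/mol, 0.2 kcal/mol from its barrier at B3LYP-D3(BJ)/def2-TZVP.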